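`C/[CH:4]=[CH:7]\[N:2]=[CH:8]\C`

Four atoms carry all the change here: C4, C7, N2 and C8, and at the saddle point they form a ring of four atoms. The starting material is the open chain `C/[CH:4]=[CH:7]\[N:2]=[CH:8]\C`, in which C4 is doubly bonded to C7, C7 is singly bonded to N2, and N2 is doubly bonded to C8. C4 and C8 are the two ends of this chain of four atoms, and each bears a methyl group. The product is `C[CH:4]1[CH:7]=[N:2][CH:8]1C`, a four-membered ring.

Reading one drawing against the other gives the bookkeeping. C8-C4 forms and closes the ring. C7-C4 drops to a single bond. C7-N2 rises to a double bond. C8-N2 drops to a single bond. One new bond is made and the double bonds at the ends of the chain give way to one in the middle, all in the same step.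

The saddle point and the minima on both sides of it were optimised at B3LYP-D3(BJ)/def2-SVP in the gas phase. The two other levels were applied as single points on those structures. For somebody who wants to quote a barrier for this ring closure, the open questions are practical ones. How high is the climb from the open chain to the saddle point? By how much does that number differ when another level is named beside it? And where does the ring stand in energy against the open chain?

A word on the convention comes before any energy: barriers are counted from the minimum at the reactant end of the path; unless something else is named they are given in electronic energy, in the gas phase, at B3LYP-D3(BJ)/def2-SVP.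

Now the shifts, one level after the other. Set against B3LYP-D3(BJ)/def2-SVP, M06-2X/def2-TZVP//B3LYP-D3(BJ)/def2-SVP moves the barrier, counted from the minimum at the reactant end of the path, by 0.3 kcal/mol, which counts as about the same, both in electronic energy in the gas phase. Set against B3LYP-D3(BJ)/def2-SVP, ωB97M-V/def2-TZVP//B3LYP-D3(BJ)/def2-SVP lowers the barrier, counted from the minimum at the reactant end of the path, by 1.1 kcal/mol, both in electronic energy in the gas phase.

Next the barriers themselves, in the same order of levels: with the saddle point and the minima on both sides kept as optimised at B3LYP-D3(BJ)/def2-SVP, the barrier in electronic energy above the minimum at the reactant end of the path in the gas phase comes to 44.2 kcal/mol at B3LYP-D3(BJ)/def2-SVP, 44.5 kcal/mol at M06-2X/def2-TZVP and 43.1 kcal/mol at ωB97M-V/def2-TZVP.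

That leaves the energy of the closed ring against the open chain. At the geometry's own level the calculation finds a reaction energy in electronic energy between the minima at the two ends of the path at B3LYP-D3(BJ)/def2-SVP in the gas phase that comes to 9.7 kcal/mol. The second level has a reaction energy in electronic energy between the minima at the two ends of the path at M06-2X/def2-TZVP//B3LYP-D3(BJ)/def2-SVP in the gas phase that comes to 7.4 kcal/mol. The third level yields a reaction energy in electronic energy between the minima at the two ends of the path at ωB97M-V/def2-TZVP//B3LYP-D3(BJ)/def2-SVP in the gas phase that comes to 5.5 kcal/mol.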